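`O=C(C(F)(F)F)/[CH:3]=[CH:5]/[CH2:1][SiH3:4]>>O=C(C(F)(F)F)[C@@H:3]([CH:5]=[CH2:1])[SiH3:4]`

`FC(F)(F)c1ccc(/[CH:3]=[CH:5]/[CH2:1][SiH3:4])cc1>>FC(F)(F)c1ccc([C@@H:3]([CH:5]=[CH2:1])[SiH3:4])cc1`

The two reactions shown share their class: either one, taken from left to right as drawn, is a 1,3-silyl shift of an allylsilane.

Only one thing differs between the two drawings: the group on C3, a trifluoroacetyl group in the trifluoroacetyl member and a 4-(trifluoromethyl)phenyl group in the 4-(trifluoromethyl)phenyl member. The bond changes are the same in both members, so I note them once. Left-hand side: Si4 sits on the methylene carbon C1, C1 is bonded to C5, and the double bond lies between C5 and C3. Right-hand side: Si4 sits on C3, the double bond lies between C5 and C1, and C1 is a terminal methylene carbon. New on the right: the Si4-C3 bond. Gone from the left: the Si4-C1 bond. C1-C5 rises to a double bond, and C5-C3 drops to a single bond. On the right, C3 carries four different substituents and is drawn as a single configuration. The changed group stands directly on C3, an atom whose bonds change, on both sides. In the trifluoroacetyl member the carbonyl carbon is bonded to C3, and it bears a trifluoromethyl group. In the 4-(trifluoromethyl)phenyl member a ring carbon is bonded to C3, and the trifluoromethyl group stands para to that carbon.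

Gas phase and electronic energy are common to the four reaction energies; two reaction energies within 1.0 kcal/mol of each other are too close to call; otherwise the more negative one is named as the lower; the same structures, those optimised at B3LYP-D3(BJ)/def2-SVP, are used at both levels; both reaction energies are defined alike: the difference between the reactant and the product, each at its lowest located minimum, with the left-hand side subtracted.

At M06-2X/def2-TZVP the trifluoroacetyl member shows a reaction energy of 3.8 kcal/mol, the 4-(trifluoromethyl)phenyl member one of 5.1 kcal/mol; the difference comes to 1.3 kcal/mol, and the lower value belongs to the trifluoroacetyl member.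

At ωB97M-V/def2-TZVP the reaction energy of the trifluoroacetyl member is 4.0 kcal/mol and that of the 4-(trifluoromethyl)phenyl member 4.5 kcal/mol; with a difference of 0.5 kcal/mol no lower member is named.

Run the 4-(trifluoromethyl)phenyl member's reaction forwards and the trifluoroacetyl member's backwards, on paper: the energy of that exchange is the 4-(trifluoromethyl)phenyl member's reaction energy less the trifluoroacetyl member's.

The trifluoroacetyl member's reaction energy shifts by +0.2 kcal/mol between M06-2X/def2-TZVP and ωB97M-V/def2-TZVP; the 4-(trifluoromethyl)phenyl member's shifts by -0.6 kcal/mol: the difference goes from +1.3 kcal/mol to +0.5 kcal/mol, a change of 0.8 kcal/mol.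

The count for this class covers 245 pairs built from 186 reactions: one reaction energy shifts by 0.5 kcal/mol and a pair's difference by 0.2 kcal/mol (median sizes); in eight pairs out of ten the difference changes by 0.6 kcal/mol at most; a lower member is named at M06-2X/def2-TZVP in 123 pairs; at ωB97M-V/def2-TZVP that member stays lower in 99, gives way in none, and the call is too close in 24; this pair is part of that count.

In the case of one more pair from this class, no correction is applied: the difference at M06-2X/def2-TZVP is taken over at ωB97M-V/def2-TZVP, and eight times out of ten that misses by 0.6 kcal/mol or less; the ranking is kept in 99 of 123 ranked pairs; for a single reaction energy the median shift is 0.5 kcal/mol, two times the difference's 0.2 kcal/mol or more; whether either level is right in itself, these counts do not say.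

This pair: a change of 0.8 kcal/mol in the difference, outside the 0.6 kcal/mol that covers eight pairs in ten; and a ranking is possible at M06-2X/def2-TZVP (the trifluoroacetyl member lower) but not at ωB97M-V/def2-TZVP.

How often such an estimate holds was counted on some computed cases of the class; for further cases it may hold less often.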